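Let us read the reactant as drawn, `N#CC[C@@H:2]([CH:6]=[CH2:8])[O:7][C:1]#[N:3]`. C2 is a secondary carbon that bears three things: a cyanomethyl group, the vinyl group made of C6 and C8, and the oxygen O7. O7 in turn carries the cyano unit of C1 and N3. In the product, `N#CC/[CH:2]=[CH:6]/[CH2:8][N:3]=[C:1]=[O:7]`, the nitrogen sits on the methylene carbon C8. So the bond N3-C8 forms and the bond O7-C2 breaks. The bonds C2-C6 and O7-C1 rise to double bonds, C1-N3 drops from a triple to a double bond, and C6-C8 drops to a single bond. The reacting atoms O7, C1, N3, C8, C6 and C2 form a ring of six atoms at the transition state.

How high is the climb? The forecaster reasoned that six electrons cycle around this ring with no separation of charge. It reasoned that the cyanate is a high-energy isomer of the isocyanate, so that the product side should pull strongly on the saddle point. It expected oxygen to leave a secondary allylic carbon easily. For the reaction energy the forecaster argued from that same preference for the isocyanate, and it expected a further gain from the terminal alkene becoming internal.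

Now we need a convention: what follows is electronic energy at ωB97M-V/def2-TZVP on geometries from B3LYP-D3(BJ)/def2-SVP in the gas phase wherever nothing else is named, with each barrier counted from the reactant at its lowest located minimum. For the bare climb the calculation finds an 18.6 kcal/mol barrier in electronic energy above the reactant at its lowest located minimum at ωB97M-V/def2-TZVP//B3LYP-D3(BJ)/def2-SVP in the gas phase. On this height, the blind forecast of 23.0 kcal/mol for the barrier in electronic energy above the reactant at its lowest located minimum at ωB97M-V/def2-TZVP//B3LYP-D3(BJ)/def2-SVP in the gas phase came out 4.4 kcal/mol too high. The blind forecast of -26.0 kcal/mol for the reaction energy in electronic energy between the separate, relaxed molecules of the two sides at ωB97M-V/def2-TZVP//B3LYP-D3(BJ)/def2-SVP in the gas phase came out 2.1 kcal/mol too high.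

Next we walk through the kinds of energy. With vibrations in their ground state included, going from electronic energy to electronic energy with zero-point energy at B3LYP-D3(BJ)/def2-SVP in the gas phase moves the barrier, counted from the reactant at its lowest located minimum, by 0.8 kcal/mol, which counts as about the same. The enthalpy of activation is the difference in heat content between saddle point and reactant, thermal energy included. Here going from electronic energy to enthalpy at B3LYP-D3(BJ)/def2-SVP in the gas phase lowers the barrier, counted from the reactant at its lowest located minimum, by 1.3 kcal/mol. With the harmonic free energy we arrive at an 18.8 kcal/mol barrier in free energy (harmonic, 1 M) above the reactant at its lowest located minimum at ωB97M-V/def2-TZVP//B3LYP-D3(BJ)/def2-SVP in the gas phase. Treating the low modes after Grimme, we get an 18.4 kcal/mol barrier in free energy (low modes after Grimme, 1 M) above the reactant at its lowest located minimum at ωB97M-V/def2-TZVP//B3LYP-D3(BJ)/def2-SVP in the gas phase.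

What remains is the question of where the climb begins. The same saddle point shows an 18.6 kcal/mol barrier in electronic energy above the minimum at the reactant end of the path at ωB97M-V/def2-TZVP//B3LYP-D3(BJ)/def2-SVP in the gas phase.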